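Question: what happens, bond by bond, along the path of the step `C[C:9](Cl)=[CH2:3].N#Cc1cccc([C:6](=[O:10])[O:1][OH:5])c1>>C[C@:9]1(Cl)[CH2:3][O:5]1.N#Cc1cccc([C:6]([OH:10])=[O:1])c1`?

Three bonds have to be made, C3-O5, C9-O5 and H5-O10, and two have to be broken, O5-O1 and O5-H5. The step drawn here, read from left to right, is an epoxidation of an alkene by a peracid (the Prilezhaev reaction). The alkene `[CH2:3]=[C:9](C)Cl` has a double bond between C3, the methylene end, and C9, which carries the chlorine and the methyl group. The peracid `N#Cc1cccc([C:6](=[O:10])[O:1][OH:5])c1` holds the chain C6, O1, O5, H5, with O10 as the carbonyl oxygen on C6 and a cyano group in the meta position of the benzene ring. O5 is the atom that changes partners: it gives up O1 and H5 and takes up C3 and C9. The product `C[C@:9]1(Cl)[CH2:3][O:5]1` holds a three-membered ring. Its ring atoms are O5, C3 and C9. In `N#Cc1cccc([C:6](=[O:1])[OH:10])c1`, the former H5 sits on O10 and O1 remains on C6. So C3-C9 drops to a single bond, C6-O10 drops to a single bond and O1-C6 rises to a double bond.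

Open are the place of the transition state, the progress of the bonds there and their sequence. Bond orders are Wiberg bond orders in the IAO basis and charges are IAO charges. Barriers are counted from the complex of the two partners; unless something else is named they are given in electronic energy, in the gas phase, at B3LYP-D3(BJ)/def2-SVP. The atoms to watch are O5 and H5, with the five bonds named above. 1% into the stretch of the path in which the bonds change, the electronic energy at B3LYP-D3(BJ)/def2-SVP in the gas phase stands at 8.8 kcal/mol above the complex of the two partners; C3-O5 is 2.37 Å long (bond order 0.05), C9-O5 is 2.58 Å long (0.04), H5-O10 is 1.73 Å long (0.10), O5-H5 is 0.99 Å long (0.75), O5-O1 is 1.48 Å long (0.91).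

Where does the transition state lie? The transition state lies at 35% of the stretch of the path in which the bonds change. The climb to it comes out as a barrier in electronic energy above the complex of the two partners at B3LYP-D3(BJ)/def2-SVP in the gas phase that comes to 18.5 kcal/mol. Beside it stands a barrier in electronic energy above the complex of the two partners at ωB97M-V/def2-TZVP//B3LYP-D3(BJ)/def2-SVP in the gas phase that comes to 27.3 kcal/mol. How far have the forming and breaking bonds come at that point? The several forming and breaking bonds have made 26% of their change in bond order at the transition state, on average: by that measure (under 40% early, over 60% late) it is early; where it lies on the way, in per cent of the stretch, is another measure. Which of the two new bonds to carbon has come further there? At the transition state, C9-O5 is less advanced than C3-O5. And how does O5-O1 stand beside C9-O5? At the transition state, O5-O1 is further along than C9-O5.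

Do the bonds change together or one after the other? Along the path C9-O5 lags behind O5-O1. Along the path the bonds change in one stage. Where in the stretch do the two bonds from carbon to O5 reach the middle of their change? C3-O5 reaches half of its change at 41% of the stretch of the path in which the bonds change, and C9-O5 reaches half of its change at 73% of that stretch. And the bond that breaks at O1? O5-O1 reaches half of its change at 37% of that stretch. And H5, on its way from O5 to O10? Along the path H5-O10 and O5-H5 change together.

Now return to O5, and read C3-O5 beside O5-O1. 50% into the stretch of the path in which the bonds change, the electronic energy at B3LYP-D3(BJ)/def2-SVP in the gas phase stands at 15.3 kcal/mol above the complex of the two partners; C3-O5 is 1.77 Å long (bond order 0.60), C9-O5 is 2.15 Å long (0.30), H5-O10 is 1.61 Å long (0.18), O5-H5 is 1.03 Å long (0.69), O5-O1 is 1.98 Å long (0.30). At 50% of that stretch the path is not yet at its end: the energy there lies 74.4 kcal/mol above the minimum at the product end of the path. The calculation gives a reaction energy in electronic energy between the minima at the two ends of the path at B3LYP-D3(BJ)/def2-SVP in the gas phase that comes to -59.1 kcal/mol.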